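`CC(=O)/[CH:8]=[N+:4](/C)[O-:1].FC(F)(F)OC[C:2]#[CH:5]`

C8 carries a hydrogen and a carbonyl group, whose carbon bears a methyl group, and C8 is double-bonded to N4. N4 has a positive formal charge and bears a methyl group and O1, and O1 has the negative formal charge. That is the molecule `CC(=O)/[CH:8]=[N+:4](/C)[O-:1]`. In the other molecule, `FC(F)(F)OC[C:2]#[CH:5]`, C5 is the terminal carbon of a triple bond and carries a hydrogen. C2, at the other end of that triple bond, carries a methylene group, and the methylene group is joined through an oxygen atom to a trifluoromethyl group. The reaction as drawn is `CC(=O)/[CH:8]=[N+:4](/C)[O-:1].FC(F)(F)OC[C:2]#[CH:5]>>CC(=O)[C@H:8]1[N:4](C)[O:1][CH:5]=[C:2]1COC(F)(F)F`.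

As drawn, from left to right, this step is a 1,3-dipolar cycloaddition of a nitrone to an alkyne.

Two bonds form, C8-C2 and O1-C5. In the drawn product, C8 is bonded to the carbon that bears the methylene group, and O1 is bonded to the terminal carbon. That product holds a ring of five atoms, in the order C8, N4, O1, C5, C2. C8-N4 drops to a single bond, and C2-C5 is a double bond in that ring. C8 keeps its carbonyl group and C2 keeps its methylene group.

What stays open is how these bonds change along the path, where the transition state lies and how high it is. To follow the bonds, by bond order is meant the Wiberg bond order in the IAO basis. For the energies, unless something else is named, an energy here is an electronic energy at B3LYP-D3(BJ)/def2-SVP in the gas phase and a barrier is counted from the complex of the two partners.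

Where do C8 and C2, and O1 and C5, stand on the path? Once 25% of the stretch of the path in which the bonds change lies behind, the electronic energy at B3LYP-D3(BJ)/def2-SVP in the gas phase has come to 12.6 kcal/mol above the complex of the two partners; C8-C2 measures 2.40 Å (bond order 0.15), O1-C5 measures 2.20 Å (0.20).

Where does the transition state lie? The transition state is reached at 42% of the stretch of the path in which the bonds change.

How high does it lie? The calculation finds a 15.4 kcal/mol barrier at B3LYP-D3(BJ)/def2-SVP in the gas phase, in electronic energy, above the complex of the two partners. Beside it stands a 17.1 kcal/mol barrier at ωB97M-V/def2-TZVP//B3LYP-D3(BJ)/def2-SVP in the gas phase, in electronic energy, above the complex of the two partners.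

Is this transition state early or late? Early or late is judged here by the bond orders: on average the two forming bonds have come 33% of their way at the transition state (early under 40%, late over 60%), which makes it early; the place on the way, in per cent of the stretch, is a second measure.

Do C8-C2 and O1-C5 change together, or one after the other? Along the path C8-C2 and O1-C5 change together.

Does either of the two new bonds stand ahead of the other at the transition state? At the transition state, O1-C5 and C8-C2 are about equally far along.

By which point has each of them made half of its change? C8-C2 has made half of its change by 54% of the stretch of the path in which the bonds change, and O1-C5 has made half of its change by 55% of that stretch. The path has a single stage.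

Further along, how do C8-C2 and O1-C5 stand? Once 97% of the stretch of the path in which the bonds change lies behind, the electronic energy at B3LYP-D3(BJ)/def2-SVP in the gas phase has come to 29.9 kcal/mol below the complex of the two partners; C8-C2 measures 1.58 Å (bond order 0.91), O1-C5 measures 1.43 Å (1.01).

The point at 97% of that stretch is not the path's end: its energy stands 11.2 kcal/mol above the minimum at the product end of the path. The step comes out with a -41.1 kcal/mol reaction energy at B3LYP-D3(BJ)/def2-SVP in the gas phase, in electronic energy, between the minima at the two ends of the path.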